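`N#CC[C:3](=[CH2:6])[N-:9][N+:4]#[C:1]c1ccccc1`

Let us start with what stays the same in both reactions. You have a phenyl group on C1, a chain of two nitrogens linking C1 to C3, and a methylene end, C6, on C3. Here is the whole step for the first of our two cases: `N#CC[C:3](=[CH2:6])[N-:9][N+:4]#[C:1]c1ccccc1>>N#CC[C:3]1=[N:9][N:4]=[C:1](c2ccccc2)[CH2:6]1`. What happens along that chain? The product carries a five-membered ring with two nitrogens side by side. One new bond forms, C1-C6. N9-C3 rises to a double bond, C3-C6 drops to a single bond, and C1-N4 goes from the triple bond drawn on the left to the double bond drawn on the right.

What differs, then? Only the group on C3. In the reaction above it is cyanomethyl; in the other reaction it is 3-pyridyl, and the reactant is `[CH2:6]=[C:3]([N-:9][N+:4]#[C:1]c1ccccc1)c1cccnc1`. Where does that group sit relative to the reacting atoms? On C3 itself, an atom that takes no new partner but has two of its bonds changing order, N9-C3 and C3-C6. It stands one bond away from C6, the end that takes the new bond. Does a swap at this position reach the barrier? What do you find at each transition state?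

For the energies, the level is ωB97M-V/def2-TZVP//B3LYP-D3(BJ)/def2-SVP in the gas phase and the energies are given in electronic energy, unless something else is named; a barrier is counted from the reactant at its lowest located minimum. Take the barrier now. In the calculation, from the 3-pyridyl member to the cyanomethyl member the barrier in electronic energy above the reactant at its lowest located minimum at ωB97M-V/def2-TZVP//B3LYP-D3(BJ)/def2-SVP in the gas phase goes up by 1.9 kcal/mol, from 12.8 kcal/mol to 14.7 kcal/mol.

Next, look at the two transition states. For what comes now, the bond orders are of Wiberg's kind, in the IAO basis and the charges are IAO charges, at B3LYP-D3(BJ)/def2-SVP. Where on the path do they stand? The transition state is early in both members. Then turn to the two ends of the new bond: C6, next to the varied group, and C1, its partner. What charge do they carry? The two members are about the same in the charge on C1 and the charge on C6, all at the transition state.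

Where does each step end? Both close the same ring, with the group still on C3. The reaction energy in electronic energy between the separate, relaxed molecules of the two sides at ωB97M-V/def2-TZVP//B3LYP-D3(BJ)/def2-SVP in the gas phase for the cyanomethyl member, -48.6 kcal/mol, is higher than that for the 3-pyridyl member, -52.4 kcal/mol.

Finally, put the barriers from the geometry optimisation beside the ones you already have. The barrier in electronic energy above the reactant at its lowest located minimum at B3LYP-D3(BJ)/def2-SVP in the gas phase for the 3-pyridyl member, 16.0 kcal/mol, is lower than that for the cyanomethyl member, 18.2 kcal/mol.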